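I start with the ring of five reacting atoms at the saddle point, and I write the step down to read them off: `c1ccc([N+:1](=[CH2:2])[O-:6])cc1.CC(=O)N[CH:4]=[CH2:8]>>CC(=O)N[C@H:4]1[CH2:2][N:1](c2ccccc2)[O:6][CH2:8]1`. The step drawn here, read from left to right, is a 1,3-dipolar cycloaddition of a nitrone to an alkene. C2 is the methylene end of the nitrone. N1 carries the phenyl ring and O6. C4 carries the acetamido group, and C8 is the methylene end of the alkene. The ring at the saddle point runs C2, N1, O6, C8, C4. Two bonds form, C2-C4 and O6-C8. C2-N1 drops to a single bond. C4-C8 drops to a single bond. The transition state is exo, with acetamido as the reference group.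

The saddle point and the minima on both sides were optimised at B3LYP-D3(BJ)/def2-SVP. Every other level here is a single point on those structures. Two questions stand open. How high is the barrier at each level? How far does each number lie from the one at the level of the structures?

Unless the sentence names something else, read every energy as electronic energy at B3LYP-D3(BJ)/def2-SVP in the gas phase and every barrier as measured from the separated molecules. I begin at the level of the structures. The saddle point comes with a barrier of 6.5 kcal/mol above the separated molecules, in electronic energy at B3LYP-D3(BJ)/def2-SVP in the gas phase. The step as a whole has a -33.9 kcal/mol reaction energy between the separate, relaxed molecules of the two sides, in electronic energy at B3LYP-D3(BJ)/def2-SVP in the gas phase.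

Now I take off the dispersion term. The calculation puts the step at a barrier of 14.1 kcal/mol above the separated molecules, in electronic energy at B3LYP/def2-SVP//B3LYP-D3(BJ)/def2-SVP in the gas phase. Beside it stands a -23.9 kcal/mol reaction energy between the separate, relaxed molecules of the two sides, in electronic energy at B3LYP/def2-SVP//B3LYP-D3(BJ)/def2-SVP in the gas phase. What does the term itself do? At B3LYP-D3(BJ)/def2-SVP, in electronic energy, the D3(BJ) dispersion term lowers the barrier, counted from the separated molecules, by 7.6 kcal/mol.

I turn to the next level. The saddle point now comes with a barrier of 7.8 kcal/mol above the separated molecules, in electronic energy at M06-2X/6-31G(d)//B3LYP-D3(BJ)/def2-SVP in the gas phase. The step has a -43.3 kcal/mol reaction energy between the separate, relaxed molecules of the two sides, in electronic energy at M06-2X/6-31G(d)//B3LYP-D3(BJ)/def2-SVP in the gas phase. Which way, and by how much? Set against B3LYP-D3(BJ)/def2-SVP, M06-2X/6-31G(d)//B3LYP-D3(BJ)/def2-SVP raises the barrier, counted from the separated molecules, by 1.3 kcal/mol; both barriers are in electronic energy in the gas phase.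

I take the next functional, with its triple-zeta basis set. Here I read a barrier of 8.7 kcal/mol above the separated molecules, in electronic energy at PBE0-D3(BJ)/def2-TZVP//B3LYP-D3(BJ)/def2-SVP in the gas phase. With it goes a -36.0 kcal/mol reaction energy between the separate, relaxed molecules of the two sides, in electronic energy at PBE0-D3(BJ)/def2-TZVP//B3LYP-D3(BJ)/def2-SVP in the gas phase. What is the shift? Set against B3LYP-D3(BJ)/def2-SVP, PBE0-D3(BJ)/def2-TZVP//B3LYP-D3(BJ)/def2-SVP raises the barrier, counted from the separated molecules, by 2.2 kcal/mol; both barriers are in electronic energy in the gas phase.

One functional remains, and it comes with two basis sets. I take the def2-SVP basis set as my starting point. The step carries a barrier of 9.2 kcal/mol above the separated molecules, in electronic energy at ωB97X-D/def2-SVP//B3LYP-D3(BJ)/def2-SVP in the gas phase. Next to it I write a -40.9 kcal/mol reaction energy between the separate, relaxed molecules of the two sides, in electronic energy at ωB97X-D/def2-SVP//B3LYP-D3(BJ)/def2-SVP in the gas phase. How far is that from the level of the structures? Set against B3LYP-D3(BJ)/def2-SVP, ωB97X-D/def2-SVP//B3LYP-D3(BJ)/def2-SVP raises the barrier, counted from the separated molecules, by 2.7 kcal/mol; both barriers are in electronic energy in the gas phase.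

I finish with the same functional on the second basis set. The saddle point comes with a barrier of 13.4 kcal/mol above the separated molecules, in electronic energy at ωB97X-D/def2-TZVP//B3LYP-D3(BJ)/def2-SVP in the gas phase. The step has a -34.3 kcal/mol reaction energy between the separate, relaxed molecules of the two sides, in electronic energy at ωB97X-D/def2-TZVP//B3LYP-D3(BJ)/def2-SVP in the gas phase. One shift is left to read. Set against B3LYP-D3(BJ)/def2-SVP, ωB97X-D/def2-TZVP//B3LYP-D3(BJ)/def2-SVP raises the barrier, counted from the separated molecules, by 6.9 kcal/mol; both barriers are in electronic energy in the gas phase.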